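In `[CH:9]#[N+:8][CH2-:6].CC(=O)C1=CC(=O)[CH:5]=[CH:1]C1=O>>CC(=O)C1=CC(=O)[C@H:5]2[CH2:6][N:8]=[CH:9][C@H:1]2C1=O`, the bonds to be made are C9-C1 and C6-C5, and no bond breaks outright.

The step drawn here, read from left to right, is a 1,3-dipolar cycloaddition of a nitrile ylide to an alkene.

What is the ylide partner as drawn? It is a chain of three heavy atoms: C9, N8 and C6. C9 carries one hydrogen and a triple bond to N8, which bears the formal positive charge. C6 is a methylene end with the formal negative charge.

What is the alkene partner? It is a quinone: a six-membered ring with two ring carbonyl groups set opposite each other and two carbon-carbon double bonds. One of these double bonds carries an acetyl group on one of its carbons. The other, between C1 and C5, is the one that reacts. C1 and C5 each bear one hydrogen, and each is joined to a ring carbonyl carbon. The carbonyl carbon next to C1 is also joined to the ring carbon with the acetyl group.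

How do the partners connect? C9 bonds to C1, on the side of the acetyl group, and the methylene end C6 bonds to C5. C1-C5 drops to a single bond.

What is new in the product? A five-membered ring of C1, C5, C6, N8 and C9 now stands fused to the six-membered ring along C1-C5. N8 has a double bond to C9, and the formal charges are gone. C1 and C5 are stereocentres, each with its hydrogen, while the acetyl group and the remaining ring double bond stay as drawn.

Gas phase, electronic energies, barriers from the complex of the two partners; the geometries come from B3LYP-D3(BJ)/def2-SVP. The two molecules first bind to a complex that lies 3.8 kcal/mol below them at B3LYP/def2-SVP; from the separated molecules the saddle point stands at 1.5 kcal/mol: the barriers here count from the complex, where the climb starts. One caution: in a basis of this size each partner borrows the other's basis functions once the two are close, which lowers the complex and the transition state by a few kcal/mol against the separated molecules (basis-set superposition).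

The barrier of this step: 5.3 kcal/mol at B3LYP/def2-SVP; 5.1 kcal/mol at B3LYP-D3(BJ)/def2-SVP; the move, -0.2 kcal/mol. Eight of ten of the 193 steps of its class computed alike show a move between -3.2 kcal/mol and -1.1 kcal/mol, with a median of -2.3 kcal/mol: this step lies over the upper end of that span. What to allow for on a next step of this class computed alike: 1.2 kcal/mol around the barrier at B3LYP/def2-SVP with the class's median added, as in eight of ten or more of these steps. On this step itself 5.3 kcal/mol with the median added gives 3.0 kcal/mol, 2.1 kcal/mol from the 5.1 kcal/mol at B3LYP-D3(BJ)/def2-SVP: outside that allowance; without the median added the miss is 0.2 kcal/mol; this step is one of the 193 steps counted.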